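`CC(=O)[C:7]#[N+:9][O-:2].C/[CH:6]=[N:4]/C`

The bonds change in a ring of five atoms, C7, N9, O2, C6 and N4, in the step `CC(=O)[C:7]#[N+:9][O-:2].C/[CH:6]=[N:4]/C>>CC(=O)[C:7]1=[N:9][O:2][C@H:6](C)[N:4]1C`. As drawn, from left to right, this step is a 1,3-dipolar cycloaddition of a nitrile oxide to an imine. In `CC(=O)[C:7]#[N+:9][O-:2]`, C7 carries the acetyl group and is joined by a triple bond to N9, which bears a positive formal charge, while O2 on N9 bears a negative one. In `C/[CH:6]=[N:4]/C`, C6 and N4 are joined by a double bond, and each of the two atoms bears a methyl group. Two bonds form, C7-N4 and O2-C6, and these close the ring. N4-C6 drops to a single bond, and C7-N9 is drawn as a double bond in the product `CC(=O)C1=NO[C@H](C)N1C`, where no formal charge remains.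

One saddle point stands between these two ends of the path, and its height can be quoted as several figures, all of them correct. How high does it stand? From which starting point is that height counted? How far does the figure move from one level of theory to another?

Barriers are counted from the separated molecules; unless something else is named they are given in electronic energy, in the gas phase, at ωB97M-V/def2-TZVP//B3LYP-D3(BJ)/def2-SVP. The step then has a barrier in electronic energy above the separated molecules at ωB97M-V/def2-TZVP//B3LYP-D3(BJ)/def2-SVP in the gas phase that comes to 8.8 kcal/mol. The two molecules also form a complex, a minimum at the reactant end of the path, and this gives a second starting point. The second count gives the step a barrier in electronic energy above the complex of the two partners at ωB97M-V/def2-TZVP//B3LYP-D3(BJ)/def2-SVP in the gas phase that comes to 15.6 kcal/mol. How far apart do the two starting points lie? Counted from the complex of the two partners the barrier in electronic energy at B3LYP-D3(BJ)/def2-SVP in the gas phase is 8.7 kcal/mol higher than counted from the separated molecules. The depth of the complex is no sharp number here: in a double-zeta basis close partners borrow each other's basis functions, and that lowers both the complex and the transition state by a few kcal/mol against the separated molecules.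

The next question concerns the level of theory, with the geometries kept as they are. On the geometries optimised at B3LYP-D3(BJ)/def2-SVP, the saddle point's and those of the minima on both sides, the barrier in electronic energy above the separated molecules in the gas phase comes to 4.3 kcal/mol at B3LYP-D3(BJ)/def2-SVP, 10.7 kcal/mol at M06-2X/def2-TZVP, 8.4 kcal/mol at ωB97X-D/6-311+G(d,p), 10.7 kcal/mol at ωB97X-D/def2-TZVP and 8.8 kcal/mol at ωB97M-V/def2-TZVP. What does each shift come to against the level of the geometries? Set against B3LYP-D3(BJ)/def2-SVP, M06-2X/def2-TZVP//B3LYP-D3(BJ)/def2-SVP raises the barrier, counted from the separated molecules, by 6.4 kcal/mol, both in electronic energy in the gas phase. Likewise, set against B3LYP-D3(BJ)/def2-SVP, ωB97X-D/6-311+G(d,p)//B3LYP-D3(BJ)/def2-SVP raises the barrier, counted from the separated molecules, by 4.1 kcal/mol, both in electronic energy in the gas phase. Next, set against B3LYP-D3(BJ)/def2-SVP, ωB97X-D/def2-TZVP//B3LYP-D3(BJ)/def2-SVP raises the barrier, counted from the separated molecules, by 6.4 kcal/mol, both in electronic energy in the gas phase.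

There remains the far end of the path, the closed ring of the product. The step has a reaction energy of -27.5 kcal/mol in electronic energy between the minima at the two ends of the path at B3LYP-D3(BJ)/def2-SVP in the gas phase. It also has a reaction energy of -35.4 kcal/mol in electronic energy between the minima at the two ends of the path at ωB97M-V/def2-TZVP//B3LYP-D3(BJ)/def2-SVP in the gas phase.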